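Problem: for `C#[C:9][C:3](C)=O.C=[CH:1][NH2:4]>>C[C:3](=O)[NH2:4].C#[C:9][CH:1]=C`, how high is the barrier, and which of C3-C9 and C9-C1 is further along at the transition state? Give the answer in the following convention. The saddle point and the energies are the RGD1 data set's: electronic energies at B3LYP-D3/TZVP in the gas phase, each side as the set optimised it, each molecule on its own. The set assigned the saddle point to this reaction with a trained classifier and reports no path followed from it at a DFT level. Bond orders (Wiberg, IAO basis) and IAO charges are ours, at B3LYP-D3(BJ)/def2-SVP on the set's geometries.

Solution. Read the structures. In `C#[C:9][C:3](C)=O` the carbonyl carbon C3 carries a methyl group, the oxygen and the alkynyl carbon C9. In `C=[CH:1][NH2:4]` the vinyl carbon C1 carries the amino nitrogen N4. In the products, `C[C:3](=O)[NH2:4]` has N4 on C3, and `C#[C:9][CH:1]=C` has C9 on C1. So the two molecules swap partners: C9-C1 forms, C3-N4 forms, C3-C9 breaks, N4-C1 breaks. The four reacting atoms C1, N4, C3 and C9 make a ring of four atoms at the transition state.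

What does that ring look like? The optimised saddle point has C9-C1 at 1.78 Å and C3-N4 at 1.58 Å and C3-C9 at 2.20 Å and N4-C1 at 1.50 Å at the transition state.

How far has each bond come there? For the two breaking bonds, C3-C9 stands at 78% of its change in bond order, and N4-C1 stands at 23% of its change in bond order. For the two forming bonds, C9-C1 stands at 54% of its change in bond order, and C3-N4 stands at 62% of its change in bond order. The comparison the problem asks for: at the transition state, C9-C1 is less advanced than C3-C9. How evenly do the four bonds share the change? The calculation gives a synchronicity of 0.81 at the transition state.

Where does the saddle point sit between the two sides? On average the four forming and breaking bonds stand at 54% of their change in bond order at the transition state, and this is a central transition state.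

How high is the climb? The computed result is a barrier above the separate reactants that comes to 68.2 kcal/mol. What does the swap return overall? The two sides differ by a reaction energy of -19.5 kcal/mol. For the back reaction this means an 87.7 kcal/mol reverse barrier above the separate products.

Answer: a barrier of 68.2 kcal/mol above the separate reactants at B3LYP-D3/TZVP; C3-C9 further along than C9-C1 at the transition state.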